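The step as drawn is `CN(C)C(=O)[C:6](/[CH:3]=[CH:9]\[CH:8]=[CH2:5])=[O:2]>>CN(C)C(=O)[C:6]1=[CH:3][CH:9]=[CH:8][CH2:5][O:2]1`. The step drawn here, read from left to right, is a 6 pi electrocyclic ring closure.

C6 is a ketone carbon: it carries O2 as its carbonyl oxygen, the dimethylamide group and the chain that starts at C3. That chain runs C3, C9, C8, C5, with double bonds at C3-C9 and C5-C8, and it ends in a methylene end, C5. C3, C9 and C8 each carry one hydrogen. The C3-C9 double bond is drawn with C6 and C8 on the same side. The open molecule has no ring. The new bond is C5-O2, which joins the methylene end to the carbonyl oxygen and closes a six-membered ring of O2, C6, C3, C9, C8 and C5. The C6-O2 bond drops to a single bond. C3-C6 rises to a double bond, C9-C3 drops to a single bond, C8-C9 rises to a double bond and C5-C8 drops to a single bond. In the product the dimethylamide group stands on C6, next to the ring oxygen, and C5 is a ring methylene bonded to O2 and C8.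

As its zero a barrier has the reactant at its lowest located minimum; the barriers told here are electronic energies, all at B3LYP-D3(BJ)/def2-SVP; the geometries are those optimised in the gas phase, and a solvent model enters by single-point energies on them. For this step the calculation gives a barrier of 19.6 kcal/mol in a conductor-like polarizable continuum model of acetonitrile and of 19.1 kcal/mol in the SMD (solvation model based on density) continuum model of acetonitrile; that makes a shift of -0.5 kcal/mol. Looking at all 134 counted steps of this class, this change of model moves the barrier by -0.7 kcal/mol in the median; -0.9 kcal/mol to -0.5 kcal/mol covers eight of ten steps; this step is one of the counted; it lies at the upper edge of that span. For a further step that belongs to this class, the class's rule gives that step's barrier in the SMD model of acetonitrile as the one in the conductor-like model of acetonitrile less 0.7 kcal/mol, in most cases within 0.2 kcal/mol, the farthest that the span runs from its median; that margin is on the change of model alone. This step's barrier by the rule is 19.6 kcal/mol less 0.7 kcal/mol, which is 18.9 kcal/mol; in the SMD model of acetonitrile the calculation finds 19.1 kcal/mol, a distance of 0.2 kcal/mol, inside the margin; had nothing been taken off, 0.5 kcal/mol would lie between the two.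

How often such an estimate holds was counted on some computed cases of the class; for further cases it may hold less often.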